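The isopropyl member: `CC(C)[N+:7](=[CH2:5])[B-:3](F)(F)[CH2:2]/[CH:8]=[CH:9]/C>>CC(C)[N:7]([CH2:5][C@H:9](C)[CH:8]=[CH2:2])[B:3](F)F`. The (methoxycarbonyl)methyl member: `COC(=O)C[N+:7](=[CH2:5])[B-:3](F)(F)[CH2:2]/[CH:8]=[CH:9]/C>>COC(=O)C[N:7]([CH2:5][C@H:9](C)[CH:8]=[CH2:2])[B:3](F)F`.

Read from left to right, both reactions drawn here are of one class: each is a transfer of the allyl group from boron to the imine carbon within the adduct of an allylborane with an imine, over a ring of six, giving an aminoborane.

Both reactions share the same reacting atoms and the same changes of bonds. In each reactant, N7 is joined by a double bond to the methylene carbon C5 and by a single bond to B3, and it carries the formal positive charge. B3 carries the formal negative charge, two fluorine atoms and the allyl chain C2, C8, C9, which has its double bond between C8 and C9 and a methyl group on C9. In both reactions, the bond C9-C5 forms and C2-B3 breaks. In the same step, C9-C8 drops to a single bond, C8-C2 rises to a double bond and N7-C5 drops to a single bond. The one group that differs stands on N7: the isopropyl member has an isopropyl group there, and the (methoxycarbonyl)methyl member has a methylene group that bears a methyl ester. N7 is bonded to C5, the carbon of the new bond, and to B3, the boron of the broken one; it has the same three neighbours in reactant and product. Each product is neutral, with a terminal vinyl group C8, C2 on the stereocentre C9, which also holds the methyl group and C5. C5 links C9 to N7, and B3 on N7 retains its two fluorine atoms.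

The barriers are given at B3LYP-D3(BJ)/def2-SVP, in the gas phase, all of them; a barrier means, for both members, the height above the reactant at its lowest located minimum; no lower barrier is named where the two lie within 1.0 kcal/mol; the geometries come from B3LYP-D3(BJ)/def2-SVP for both kinds of energy, the harmonic frequencies from the same level; the free energies are for 298.15 K, each molecule taken as an ideal gas at 1 atm. The members are compared by their boat transition states, and the chair ones are left out.

The isopropyl member's barrier stands at 14.1 kcal/mol and the (methoxycarbonyl)methyl member's at 12.1 kcal/mol in electronic energy: the (methoxycarbonyl)methyl member has the lower barrier, by 2.0 kcal/mol.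

The barriers in free energy are 15.9 kcal/mol for the isopropyl member and 14.5 kcal/mol for the (methoxycarbonyl)methyl member; the gap is 1.4 kcal/mol, and the lower barrier is the (methoxycarbonyl)methyl member's.

The barriers move by +1.8 kcal/mol for the isopropyl member and by +2.4 kcal/mol for the (methoxycarbonyl)methyl member between electronic energy and free energy; with its sign, as the (methoxycarbonyl)methyl member's barrier less the isopropyl member's, the gap reads -2.0 kcal/mol and then -1.4 kcal/mol: a move of 0.6 kcal/mol.

For the 182 pairs counted in this class, which 134 reactions make up, the sizes of the moves have these medians: 1.6 kcal/mol for a barrier, 0.3 kcal/mol for a gap; for eight of ten gaps the move is 0.6 kcal/mol or less; the order that is called in electronic energy, in 117 pairs, stands in free energy in 106, is turned round in none and is too close to call in 11; this pair is among those counted.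

Should a further pair of this class come up, the gap in electronic energy stands for the gap in free energy, give or take 0.6 kcal/mol in eight cases of ten; the barriers themselves move at least twice as far: 1.6 kcal/mol in the median against 0.3 kcal/mol; these numbers leave aside how near the harmonic treatment comes to the truth.

For this pair the gap's move is 0.6 kcal/mol: within the 0.6 kcal/mol that covers eight cases of ten; the order of the two holds, with the (methoxycarbonyl)methyl member the lower in electronic energy as in free energy.

How often such an estimate holds was counted on some computed cases of the class; for further cases it may hold less often.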